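The forecaster had before it only the two drawn molecules, the list of bonds that change, and the level and medium of the calculation to come; no length, no energy and no bond order was available to it. The structures themselves say this much: partner A is `N#C[C:6]1=[CH:9]C[CH:8]=[CH:4]1`, which bears C4, C6, C8 and C9, and partner B is `[CH:1]#[C:7]C#N`, which bears C1 and C7. Partner A is a five-membered carbon ring with two double bonds and one methylene group, and its cyano group stands on C6. Partner B is an alkyne whose C7 bears a cyano group and whose C1 bears a hydrogen atom. In the product `N#C[C:7]1=[CH:1][C@H:8]2[CH:4]=[C:6](C#N)[C@@H:9]1C2` two bonds are new. C9-C7 forms, and C8-C1 forms, so the methylene group becomes a bridge over a six-membered ring. C6-C4 rises to a double bond, while C9-C6 drops to a single bond, C4-C8 drops to a single bond and C1-C7 drops from a triple to a double bond. At the saddle point the reacting atoms form a ring of six atoms.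

From these drawings the forecaster reasoned that the cyano group on the alkyne would polarise the triple bond. It thought that C1 would be the more reactive carbon of partner B and that C7 would be less eager to bond. On the ring, the forecaster argued that the cyano group on C6 would draw electron density mainly from the neighbouring C9, and that C8 would remain the richer terminus. Pairing C8 with C1, the forecaster concluded that the two new bonds should differ in length at the saddle point, and that C8-C1 should be the shorter and C9-C7 the longer. For the barrier, the forecaster reasoned that a ring which locks its two double bonds in the reactive arrangement should react readily with such an alkyne. It also thought that the cyano group on the ring would weaken the ring's ability to donate, and that a pairing of two electron-poor molecules would cost something. Finally, the forecaster judged that trading pi bonds for two sigma bonds should release much energy, and that such a step should pass its saddle point with long forming bonds.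

The optimised saddle point is the place to begin, and its geometry comes before any energy. It has a single imaginary frequency of 449i cm-1, and the path has a single stage. On the side of the two cyano-bearing carbons, the structure shows C9-C7 measuring 2.40 Å at the transition state; the forecast of 2.42 Å for C9-C7 was 0.02 Å too long, which counts as a hit. At the other pair of termini the computed geometry has C8-C1 measuring 2.13 Å. The forecast of 2.15 Å for C8-C1 was 0.02 Å too long, which counts as a hit.

The height of the saddle point needs a convention: energies are given in electronic energy at ωB97M-V/def2-TZVP//B3LYP-D3(BJ)/def2-SVP in the gas phase, unless something else is named, and a barrier is counted from the separated molecules. A look at how the partners are deformed comes next, for which the 14.2 kcal/mol of electronic energy to distort partner A, the 11.4 kcal/mol of electronic energy to distort partner B and the electronic interaction energy of -12.9 kcal/mol between them add up to the barrier of 12.7 kcal/mol in electronic energy above the separated molecules at B3LYP-D3(BJ)/def2-SVP in the gas phase. With the reference functional the calculation finds a barrier in electronic energy above the separated molecules at ωB97M-V/def2-TZVP//B3LYP-D3(BJ)/def2-SVP in the gas phase that comes to 17.8 kcal/mol. As to this height, the blind forecast of 17.0 kcal/mol for the barrier in electronic energy above the separated molecules at ωB97M-V/def2-TZVP//B3LYP-D3(BJ)/def2-SVP in the gas phase was 0.8 kcal/mol too low, which counts as a hit. The product side is characterised by a reaction energy in electronic energy between the separate, relaxed molecules of the two sides at ωB97M-V/def2-TZVP//B3LYP-D3(BJ)/def2-SVP in the gas phase that comes to -39.2 kcal/mol.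

What remains is the position of the saddle point along the path, which is read from bond orders; by bond order is meant the Wiberg bond order in the IAO basis, by charge the IAO charge, at B3LYP-D3(BJ)/def2-SVP. In these terms C9-C7 has made 25% of its change in bond order at the transition state, and C8-C1 has made 38% of its change in bond order. Over both bonds, the two forming bonds have made 32% of their change in bond order on average. On the question of position, the blind forecast that the transition state would be early holds: the transition state is early.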